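`[BH3-:1][NH3+:5].C[C:8](C)=[N:6]CC#N>>[BH2:1][NH2:5].C[CH:8](C)[NH:6]CC#N`

`[BH3-:1][NH3+:5].C[C:8](C)=[N:6]c1cccc(F)c1>>[BH2:1][NH2:5].C[CH:8](C)[NH:6]c1cccc(F)c1`

Each of the two reactions drawn here, read from left to right, is a transfer of two hydrogens from an amine borane to an imine.

Both reactions start from the same amine borane, `[BH3-:1][NH3+:5]`, in which B1 and N5 each carry three hydrogens, among them H1 on B1 and H5 on N5. As drawn, B1 bears a formal negative charge and N5 a formal positive charge. The second reactant in both is an imine whose C8 bears two methyl groups and is double-bonded to N6. The same four bonds change in both reactions: B1-H1 breaks and H1-C8 forms, while H5-N5 breaks and H5-N6 forms. C8-N6 drops to a single bond. The one group that is changed sits on N6, a reacting atom that gains a bond to the former H5. In the cyanomethyl member, `C[C:8](C)=[N:6]CC#N`, N6 bears a methylene carbon carrying the cyano group. In the 3-fluorophenyl member, `C[C:8](C)=[N:6]c1cccc(F)c1`, N6 bears a carbon of a benzene ring whose fluorine stands meta to that carbon. Both reactions give `[BH2:1][NH2:5]`, with two hydrogens left on each of B1 and N5. The second product is a secondary amine with the former H1 on C8 and the former H5 on N6: `CC(C)NCC#N` in the cyanomethyl member and `CC(C)Nc1cccc(F)c1` in the 3-fluorophenyl member.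

Both kinds of energy are computed on one set of geometries, optimised at B3LYP-D3(BJ)/def2-SVP, with the harmonic frequencies from there; the level and the medium stay the same throughout: B3LYP-D3(BJ)/def2-SVP, in the gas phase; at 1.0 kcal/mol or less a gap counts as too close to call; both members' barriers are counted from the separated molecules; 298.15 K and 1 atm, ideal gas, are the conditions of the free energies; the free energy, unlike the electronic energy, counts that two separate molecules give up free motion to reach one saddle point.

The cyanomethyl member's barrier stands at 2.9 kcal/mol and the 3-fluorophenyl member's at 5.3 kcal/mol in electronic energy: the two lie 2.4 kcal/mol apart, and the cyanomethyl member has the lower barrier.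

In free energy one finds a barrier of 14.5 kcal/mol for the cyanomethyl member and of 16.6 kcal/mol for the 3-fluorophenyl member: the cyanomethyl member has the lower barrier, by 2.1 kcal/mol.

With the change of the kind of energy the cyanomethyl member's barrier moves by +11.6 kcal/mol and the 3-fluorophenyl member's by +11.3 kcal/mol; taken as the 3-fluorophenyl member's barrier less the cyanomethyl member's, the gap is +2.4 kcal/mol in electronic energy and +2.1 kcal/mol in free energy, a move of 0.3 kcal/mol.

Across 78 counted pairs of 80 reactions in this class, a gap moves by 0.6 kcal/mol in the median where a barrier moves by 10.5 kcal/mol (sizes alone), and by 1.1 kcal/mol or less in eight pairs of ten; of the 46 pairs whose gap is called in electronic energy, the order in free energy is the same in 34, the reverse in none and too close to call in 12; the count takes in this pair too.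

For a further pair of this class, the estimate of the gap in free energy is the gap in electronic energy, to within 1.1 kcal/mol in eight cases of ten; a single barrier is another matter: its median move, 10.5 kcal/mol, is at least twice the gap's, 0.6 kcal/mol; these numbers are on the change of the kind of energy alone, not on how true the harmonic treatment is.

The gap of this pair moves by 0.3 kcal/mol, which lies within the 1.1 kcal/mol that covers eight cases of ten; the order of the two holds, with the cyanomethyl member the lower in electronic energy as in free energy.

How often such an estimate holds was counted on some computed cases of the class; for further cases it may hold less often.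

Outside that comparison, on the same geometries, the more reliable ωB97M-V/def2-TZVP gives electronic barriers of 11.1 kcal/mol for the cyanomethyl member and 12.6 kcal/mol for the 3-fluorophenyl member.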